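Let us start with the fork, because the two starting structures are the same on both branches: `C=C[C:9]#[N+:2][O-:8]` and `C[C:7](C)=[CH:3]Cl`. The nitrile oxide carries the chain C9, N2, O8, with a vinyl group on C9. Its partner has a carbon-carbon double bond between C7, which bears two methyl groups, and C3, which bears the chlorine and a hydrogen. The two ends of the chain, C9 and O8, must each find an alkene carbon, and there are exactly two ways to pair them.

On the chloro-bearing carbon at oxygen path, C9-C7 and O8-C3 form: `C=C[C:9]#[N+:2][O-:8].C[C:7](C)=[CH:3]Cl>>C=C[C:9]1=[N:2][O:8][C@H:3](Cl)[C:7]1(C)C`. There C3, with its chlorine, ends up bonded to O8, and C7, with its two methyl groups, ends up bonded to C9. On the chloro-bearing carbon at carbon path, C9-C3 and O8-C7 form: `C=C[C:9]#[N+:2][O-:8].C[C:7](C)=[CH:3]Cl>>C=C[C:9]1=[N:2][O:8][C:7](C)(C)[C@H:3]1Cl`. Now the chlorine-bearing C3 is bonded to C9, and the two methyl groups stand on the carbon bonded to O8. Each product has a five-membered ring of C9, N2, O8, C3 and C7, and each keeps its vinyl group on C9. On either path C7-C3 drops to a single bond, and C9-N2 drops from a triple to a double bond.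

What is open? How far has each new bond come at each transition state? How high does each transition state stand? And where do the two transition states differ?

We take the bonds now. On each path the reacting atoms form a ring of five atoms at the transition state. A word on our language: by bond order is meant the Wiberg bond order in the IAO basis, by charge the IAO charge, at B3LYP-D3(BJ)/def2-SVP. Let us walk along the pairing with O8 on C3: C9-C7 has covered 33% of the way to its product bond order at the transition state of the chloro-bearing carbon at oxygen path, and O8-C3 has covered 22% of the way to its product bond order. Then we cross to the pairing with O8 on C7: C9-C3 has covered 31% of the way to its product bond order at the transition state of the chloro-bearing carbon at carbon path, and O8-C7 has covered 22% of the way to its product bond order. For the position of these saddle points along the way, the transition state is early in both paths.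

Now the heights. Unless something else is named, an energy here is an electronic energy at ωB97M-V/def2-TZVP on geometries from B3LYP-D3(BJ)/def2-SVP in the gas phase, and a barrier is counted from the separated molecules. Setting the two saddle points side by side, the calculation has it that from the chloro-bearing carbon at oxygen path to the chloro-bearing carbon at carbon path the barrier in electronic energy above the separated molecules at ωB97M-V/def2-TZVP//B3LYP-D3(BJ)/def2-SVP in the gas phase goes down by 4.0 kcal/mol, from 19.5 kcal/mol to 15.5 kcal/mol. The chloro-bearing carbon at carbon path is favoured over the chloro-bearing carbon at oxygen path, of the paths computed.

What do the two transition states show in their charges? We begin at C9, the carbon of the chain: the charge on C9 at the transition state of the chloro-bearing carbon at carbon path, 0.05 e, is more positive than that at the transition state of the chloro-bearing carbon at oxygen path, 0.02 e. At the other end of the chain sits O8: the charge on O8 at the transition state of the chloro-bearing carbon at carbon path, -0.33 e, is more negative than that at the transition state of the chloro-bearing carbon at oxygen path, -0.30 e. Next we look at the two alkene carbons, which show a charge of 0.00 e on C7 at the transition state of the chloro-bearing carbon at oxygen path and a charge of -0.13 e on C3. Across the fork, the same two atoms show a charge of -0.19 e on C3 at the transition state of the chloro-bearing carbon at carbon path and a charge of 0.08 e on C7.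

And the two closed rings? The reaction energy in electronic energy between the separate, relaxed molecules of the two sides at ωB97M-V/def2-TZVP//B3LYP-D3(BJ)/def2-SVP in the gas phase on the chloro-bearing carbon at oxygen path, -48.8 kcal/mol, is higher than that on the chloro-bearing carbon at carbon path, -51.1 kcal/mol. Last, we put a second pair of barriers on the board: the barrier in electronic energy above the separated molecules at B3LYP-D3(BJ)/def2-SVP in the gas phase on the chloro-bearing carbon at oxygen path, 14.6 kcal/mol, is higher than that on the chloro-bearing carbon at carbon path, 10.6 kcal/mol.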